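`COC(=O)c1ccc([C:5]#[N+:2][N-:1][C:7](C)=[CH2:3])cc1`

A student asks: when the group on C5 changes in this ring closure, what happens to the barrier?

How high is the climb for each of the four groups, and what else changes from member to member along with it?

Let us start with one member drawn in full, reactant on the left and product on the right: `COC(=O)c1ccc([C:5]#[N+:2][N-:1][C:7](C)=[CH2:3])cc1>>COC(=O)c1ccc([C:5]2=[N:2][N:1]=[C:7](C)[CH2:3]2)cc1`. Follow the labels along the chain. C5 carries the group that varies and is triply bonded to N2. N2 is bonded to N1, N1 to C7, and C7, which also holds a methyl group, is doubly bonded to the methylene end C3. The reactant has a positive formal charge on N2 and a negative one on N1, and the product has no formal charges. The product `COC(=O)c1ccc([C:5]2=[N:2][N:1]=[C:7](C)[CH2:3]2)cc1` contains a five-membered ring with both nitrogens in it. C5-C3 is the one bond that forms as drawn, and it joins the two ends of the chain. The drawn bonds around the ring shift as well: C5-N2 goes from triple to double, N1-C7 rises to a double bond, and C7-C3 drops to a single bond. Every member has this same reacting chain.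

Now for what differs, all of it attached to C5. In `[CH2:3]=[C:7](C)[N-:1][N+:2]#[C:5]c1ccc(C(=O)OC)cc1` the group is 4-(methoxycarbonyl)phenyl: a benzene ring bonded to C5, with the ester group on the ring carbon opposite that bond. Its carbonyl carbon stands five bonds from C5. In `[CH2:3]=[C:7](C)[N-:1][N+:2]#[C:5]c1ccc(C(C)=O)cc1`, the 4-acetylphenyl member, an acetyl group occupies that same opposite place. These two form a natural pair. In `[CH2:3]=[C:7](C)[N-:1][N+:2]#[C:5]c1ccccc1OC`, the 2-methoxyphenyl member, the methoxy group stands on the ring carbon next to the one bonded to C5, and its oxygen is three bonds from C5. In `C=C(C)[N-][N+]#CCCC` the group is propyl, an open chain of three carbons with no ring at all.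

That gives three kinds of group as drawn. Which of these features shows up in the height of the climb: the benzene ring, the carbonyl group at the opposite place, or the neighbouring methoxy group?

Unless something else is named, an energy here is an electronic energy at ωB97M-V/def2-TZVP on geometries from B3LYP-D3(BJ)/def2-SVP in the gas phase, and a barrier is counted from the reactant at its lowest located minimum. The calculation places the four members in rising order of the barrier in electronic energy above the reactant at its lowest located minimum at ωB97M-V/def2-TZVP//B3LYP-D3(BJ)/def2-SVP in the gas phase: the 4-(methoxycarbonyl)phenyl member, 13.9 kcal/mol, and the 4-acetylphenyl member, 14.0 kcal/mol, and the propyl member, 14.2 kcal/mol, about the same; the 2-methoxyphenyl member, 15.7 kcal/mol.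

Does the reaction energy change from member to member as well? The energy difference between the two sides comes out in rising order of the reaction energy in electronic energy between the separate, relaxed molecules of the two sides at ωB97M-V/def2-TZVP//B3LYP-D3(BJ)/def2-SVP in the gas phase: the 4-acetylphenyl member, -52.0 kcal/mol, and the 4-(methoxycarbonyl)phenyl member, -51.9 kcal/mol, about the same; the 2-methoxyphenyl member, -50.1 kcal/mol, and the propyl member, -49.5 kcal/mol, about the same. Set the two orders beside each other and read them member by member.

Next, how far has the new bond come at the top of the climb? By bond order is meant the Wiberg bond order in the IAO basis, by charge the IAO charge, at B3LYP-D3(BJ)/def2-SVP. C5-C3 has covered 27% of the way to its product bond order at the transition state of the 4-(methoxycarbonyl)phenyl member, and C5-C3 has covered 27% of the way to its product bond order at the transition state of the 2-methoxyphenyl member. C5-C3 has covered 27% of the way to its product bond order at the transition state of the 4-acetylphenyl member, and C5-C3 has covered 26% of the way to its product bond order at the transition state of the propyl member. As for the place of the saddle point on the path, the transition state is early in all four members.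

What about the two atoms that are being joined? Each optimised saddle point carries a charge on both of them. The ester-bearing ring gives C5 with a charge of 0.05 e at the transition state of the 4-(methoxycarbonyl)phenyl member and C3 with a charge of -0.38 e. Alongside stand C5 with a charge of 0.05 e at the transition state of the 4-acetylphenyl member and C3 with a charge of -0.38 e. Then come C5 with a charge of 0.05 e at the transition state of the 2-methoxyphenyl member and C3 with a charge of -0.38 e. The propyl chain brings C5 with a charge of 0.06 e at the transition state of the propyl member and C3 with a charge of -0.39 e.

How wide is the spread of the climb across the four groups? The calculation arrives at a range of 1.8 kcal/mol between the lowest and the highest value of the barrier in electronic energy above the reactant at its lowest located minimum at ωB97M-V/def2-TZVP//B3LYP-D3(BJ)/def2-SVP in the gas phase in the series. Beside it stands a range of 2.0 kcal/mol between the lowest and the highest value of the barrier in electronic energy above the reactant at its lowest located minimum at B3LYP-D3(BJ)/def2-SVP in the gas phase in the series.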